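`CS/[CH:1]=[CH:2]/[CH:3]=[CH2:7].FC(F)[CH:5]=[O:4]`

The ring to watch at the transition state has six reacting atoms, C1, C2, C3, C7, O4 and C5, and it belongs to this step as drawn: `CS/[CH:1]=[CH:2]/[CH:3]=[CH2:7].FC(F)[CH:5]=[O:4]>>CS[C@@H:1]1[CH:2]=[CH:3][CH2:7][O:4][C@@H:5]1C(F)F`. The step drawn here, read from left to right, is a hetero-Diels-Alder reaction of a diene with a heterodienophile. The diene `[CH2:7]=[CH:3]/[CH:2]=[CH:1]/SC` carries a methylthio group on C1, and its chain runs through C2 and C3 to the methylene end C7. The partner `[O:4]=[CH:5]C(F)F` has a carbon-oxygen double bond, C5-O4, with a difluoromethyl group on C5. C1-C5 and C7-O4 are the two new bonds. C2-C3 rises to a double bond, C1-C2 drops to a single bond, C3-C7 drops to a single bond and C5-O4 drops to a single bond. The product `CS[C@@H]1C=CCO[C@@H]1C(F)F` is a six-membered ring holding one oxygen atom.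

The saddle point, an endo one with difluoromethyl as the reference group, and the minima on both sides were optimised at B3LYP-D3(BJ)/def2-SVP. Every other level here is a single-point calculation on those geometries. How high is the barrier, and what is the reaction energy? What does each other level give for those two numbers, and by how much does its barrier differ from that of the geometry's own level?

Energies are given in electronic energy at B3LYP-D3(BJ)/def2-SVP in the gas phase and a barrier is counted from the separated molecules, unless something else is named. The calculation gives a barrier of 14.2 kcal/mol above the separated molecules, in electronic energy at B3LYP-D3(BJ)/def2-SVP in the gas phase. Between the two ends of the step stands a -33.8 kcal/mol reaction energy between the separate, relaxed molecules of the two sides, in electronic energy at B3LYP-D3(BJ)/def2-SVP in the gas phase.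

First, keep the functional and the dispersion term and swap the basis set. The step now carries a barrier of 13.4 kcal/mol above the separated molecules, in electronic energy at B3LYP-D3(BJ)/6-31G(d)//B3LYP-D3(BJ)/def2-SVP in the gas phase. Its two ends are separated by a -33.5 kcal/mol reaction energy between the separate, relaxed molecules of the two sides, in electronic energy at B3LYP-D3(BJ)/6-31G(d)//B3LYP-D3(BJ)/def2-SVP in the gas phase. Set against B3LYP-D3(BJ)/def2-SVP, B3LYP-D3(BJ)/6-31G(d)//B3LYP-D3(BJ)/def2-SVP moves the barrier, counted from the separated molecules, by 0.8 kcal/mol: the two values count as about the same; both barriers are in electronic energy in the gas phase.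

Next comes the same basis set with the dispersion term left out. Here the step carries a barrier of 23.2 kcal/mol above the separated molecules, in electronic energy at B3LYP/6-31G(d)//B3LYP-D3(BJ)/def2-SVP in the gas phase. The two ends come out with a -24.2 kcal/mol reaction energy between the separate, relaxed molecules of the two sides, in electronic energy at B3LYP/6-31G(d)//B3LYP-D3(BJ)/def2-SVP in the gas phase. Set against B3LYP-D3(BJ)/def2-SVP, B3LYP/6-31G(d)//B3LYP-D3(BJ)/def2-SVP raises the barrier, counted from the separated molecules, by 9.0 kcal/mol; both barriers are in electronic energy in the gas phase.

Now a different functional goes on the basis set of the geometry. This time the step shows a barrier of 12.7 kcal/mol above the separated molecules, in electronic energy at PBE0-D3(BJ)/def2-SVP//B3LYP-D3(BJ)/def2-SVP in the gas phase. For the two ends there is a -42.1 kcal/mol reaction energy between the separate, relaxed molecules of the two sides, in electronic energy at PBE0-D3(BJ)/def2-SVP//B3LYP-D3(BJ)/def2-SVP in the gas phase. Set against B3LYP-D3(BJ)/def2-SVP, PBE0-D3(BJ)/def2-SVP//B3LYP-D3(BJ)/def2-SVP lowers the barrier, counted from the separated molecules, by 1.5 kcal/mol; both barriers are in electronic energy in the gas phase.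

The next level brings both another functional and another basis set. With it the step shows a barrier of 21.2 kcal/mol above the separated molecules, in electronic energy at M06-2X/def2-TZVP//B3LYP-D3(BJ)/def2-SVP in the gas phase. The two ends stand apart by a -33.6 kcal/mol reaction energy between the separate, relaxed molecules of the two sides, in electronic energy at M06-2X/def2-TZVP//B3LYP-D3(BJ)/def2-SVP in the gas phase. Set against B3LYP-D3(BJ)/def2-SVP, M06-2X/def2-TZVP//B3LYP-D3(BJ)/def2-SVP raises the barrier, counted from the separated molecules, by 7.0 kcal/mol; both barriers are in electronic energy in the gas phase.

The remaining level again has its own functional and basis set. The step comes out with a barrier of 22.0 kcal/mol above the separated molecules, in electronic energy at ωB97X-D/6-311+G(d,p)//B3LYP-D3(BJ)/def2-SVP in the gas phase. Its two ends show a -32.6 kcal/mol reaction energy between the separate, relaxed molecules of the two sides, in electronic energy at ωB97X-D/6-311+G(d,p)//B3LYP-D3(BJ)/def2-SVP in the gas phase. Set against B3LYP-D3(BJ)/def2-SVP, ωB97X-D/6-311+G(d,p)//B3LYP-D3(BJ)/def2-SVP raises the barrier, counted from the separated molecules, by 7.8 kcal/mol; both barriers are in electronic energy in the gas phase.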